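What sits on the reacting carbons? Look at the drawing, `C[c:5]1[n:7][n:4][cH:1][n:11][n:3]1.CN(C)C(=O)[C:9]#[CH:10]>>CN(C)C(=O)[C:9]1=[CH:10][C@@:5]2(C)[N:7]=[N:4][C@@H:1]1[N:11]=[N:3]2`, and trust nothing else yet. The ring of `C[c:5]1[n:7][n:4][cH:1][n:11][n:3]1` has six atoms, four of them nitrogen. C5 carries a methyl group and sits between N3 and N7; C1 carries a hydrogen and sits between N4 and N11. In `[CH:10]#[C:9]C(=O)N(C)C`, C9 carries the dimethylamide group and C10 a hydrogen, and a triple bond joins the two. Which bonds must form? Two, C5-C10 and C1-C9. In the drawn product three links, each drawn double, join C5 to C1: N7-N4, N3-N11 and C10-C9. The step drawn here, read from left to right, is a Diels-Alder reaction of an azine with an alkyne.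

What could one claim from these structures alone? The forecaster reasoned that the ring would be poor in electrons and that the amide group on C9 would make a poor match for it. It judged that this pairing would slow the reaction. The forecaster argued that the methyl group would hold back attack at C5 and that C1 would be the readier carbon. C1-C9 should form earlier than C5-C10. The forecaster reasoned that a strongly exothermic step would have an early transition state, with both new bonds still long. It expected a single stage, with one barrier and no intermediate.

Two conventions come before any number. Energies are given in electronic energy at B3LYP-D3(BJ)/def2-SVP in the gas phase and a barrier is counted from the complex of the two partners, unless something else is named. Also, by bond order is meant the Wiberg bond order in the IAO basis.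

How far apart are C5 and C10, and C1 and C9, at the first point worth checking? At 2% of the stretch of the path in which the bonds change, the electronic energy at B3LYP-D3(BJ)/def2-SVP in the gas phase is 12.2 kcal/mol above the complex of the two partners, with C5-C10 at 2.57 Å (bond order 0.06), C1-C9 at 2.64 Å (0.05).

Where does the transition state lie? The transition state is reached at 42% of the stretch of the path in which the bonds change. The blind forecast that the transition state would be early holds: at the transition state the two forming bonds stand, on average, at 31% of their change in bond order; under 40% counts as early and over 60% as late, so it is early; the per cent of the stretch measures something else, the place on the way.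

Does either new bond stand ahead of the other at that point? C5-C10 and C1-C9 are about equally far along at the transition state. And along the whole path, does C1-C9 move ahead of C5-C10? The blind forecast that C1-C9 would change before C5-C10 along the path does not hold: along the path C5-C10 and C1-C9 change together. Bond by bond, C5-C10 has made half of its change by 55% of the stretch of the path in which the bonds change, and C1-C9 has made half of its change by 58% of that stretch.

How high is that transition state? The calculation gives a barrier that comes to 23.2 kcal/mol above the complex of the two partners, in electronic energy at ωB97M-V/def2-TZVP//B3LYP-D3(BJ)/def2-SVP in the gas phase. Beside it stands a barrier that comes to 21.9 kcal/mol above the complex of the two partners, in electronic energy at B3LYP-D3(BJ)/def2-SVP in the gas phase. The blind forecast of 18.0 kcal/mol for the barrier in electronic energy above the complex of the two partners at B3LYP-D3(BJ)/def2-SVP in the gas phase lies 3.9 kcal/mol under the calculated value.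

How many stages does the path run through? The blind forecast that the path would run in one stage holds: the path runs in one stage.

What do C5-C10 and C1-C9 look like past the transition state? At 76% of the stretch of the path in which the bonds change, the electronic energy at B3LYP-D3(BJ)/def2-SVP in the gas phase is 0.7 kcal/mol below the complex of the two partners, with C5-C10 at 1.77 Å (bond order 0.80), C1-C9 at 1.82 Å (0.75). From the point at 76% of that stretch the energy has 30.8 kcal/mol yet to fall to the minimum at the product end of the path. The step has a reaction energy that comes to -31.5 kcal/mol between the minima at the two ends of the path, in electronic energy at B3LYP-D3(BJ)/def2-SVP in the gas phase.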